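`[CH:3]#[N+:7][CH2-:1].FC(F)(F)OC[C:9]#[CH:2]>>FC(F)(F)OC[C:9]1=[CH:2][CH:3]=[N:7][CH2:1]1`

`c1ccc([C:3]#[N+:7][CH2-:1])cc1.FC(F)(F)OC[C:9]#[CH:2]>>FC(F)(F)OC[C:9]1=[CH:2][C:3](c2ccccc2)=[N:7][CH2:1]1`

The pair shown is made of two reactions of a single class: from left to right as drawn, a 1,3-dipolar cycloaddition of a nitrile ylide to an alkyne each time.

The single change between the two structures is the group on C3: the hydrogen member carries a hydrogen atom there, and the phenyl member carries a phenyl ring, joined to C3 through one of its ring carbons. On the left-hand side of each reaction stand two molecules. One is the nitrile ylide, a chain of three atoms with C3 triply bonded to N7 and N7 singly bonded to the methylene carbon C1, with a formal plus charge on N7 and a formal minus charge on C1. The other is a terminal alkyne: C2 is its end carbon and bears a hydrogen, and C9 bears a methylene linked through oxygen to a trifluoromethyl group. On the right-hand side of each reaction stands one molecule, a neutral five-membered ring of C9, C2, C3, N7 and C1. The ring has two bonds that the left-hand side lacks: C3-C2 and C1-C9. No bond is gone outright in the drawing. C2-C9, a triple bond on the left, is a double bond on the right, and the carbon-nitrogen triple bond of the left-hand side is a carbon-nitrogen double bond on the right. C3 is one end of the new bond C3-C2, so the changed group stands directly on an atom whose bonds change, on both sides.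

The reaction energies compared come from the single level B3LYP-D3(BJ)/def2-SVP, for the gas phase; the same structures, optimised at B3LYP-D3(BJ)/def2-SVP, are used for both kinds of energy, and the harmonic frequencies come from that level; reaction energies are ranked with their signs, the more negative being the lower, and not ranked at 1.0 kcal/mol or less apart; both reaction energies are defined alike: the difference between the separate, relaxed molecules of the two sides, with the left-hand side subtracted; free energy is meant at 298.15 K, with each molecule as an ideal gas at 1 atm; two molecules end as one in both reactions: translation and rotation are given up for vibration, a loss of entropy that the free energy counts and the electronic energy does not.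

For the reaction energy in electronic energy the calculation returns -95.3 kcal/mol for the hydrogen member and -96.7 kcal/mol for the phenyl member, so that the phenyl member lies 1.4 kcal/mol lower.

The hydrogen member has a reaction energy of -76.7 kcal/mol in free energy, the phenyl member one of -77.6 kcal/mol; neither is named as the lower, since 0.9 kcal/mol is too close to call.

The difference, the phenyl member's reaction energy less the hydrogen member's, is what a formal exchange would cost or give: the phenyl member's reaction forwards together with the hydrogen member's backwards.

As the kind of energy changes, the hydrogen member's reaction energy shifts by +18.6 kcal/mol, the phenyl member's by +19.1 kcal/mol; that takes the difference from -1.4 kcal/mol to -0.9 kcal/mol: a change of 0.5 kcal/mol.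

For 175 pairs from 187 reactions of the class, by size, reaction energies shift by 19.3 kcal/mol in the median and differences change by 0.4 kcal/mol; eight in ten differences change by no more than 0.8 kcal/mol; ranking is possible in electronic energy for 99 pairs: in free energy the ranking comes out the same in 82, opposite in none, too close to call in 17; this pair is part of that count.

Looking ahead to the next pair of this class, carry the difference in electronic energy over unchanged; eight times out of ten the difference in free energy lies within 0.8 kcal/mol of that; of the 99 ranked pairs the ranking survives in 82; single reaction energies are shifted at least twice as much, 19.3 kcal/mol against 0.4 kcal/mol in the median; the counts compare one setting with the other and give no verdict on the harmonic treatment.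

For this pair the rule is off by 0.5 kcal/mol, a miss within the 0.8 kcal/mol that covers eight pairs in ten; and a ranking is possible in electronic energy (the phenyl member lower) but not in free energy.

How often such an estimate holds was counted on some computed cases of the class; for further cases it may hold less often.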